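`O=[C:6]=[CH:1]Br.C1CO[CH:2]=[CH:3]C1`

What has to be made and broken at C1-C3, C6-C2, C1-C6 and C2-C3 in `O=[C:6]=[CH:1]Br.C1CO[CH:2]=[CH:3]C1>>O=[C:6]1[C@@H:1](Br)[C@@H:3]2CCCO[C@H:2]12`?

As drawn, from left to right, this step is a [2+2] cycloaddition of a ketene with an alkene to a cyclobutanone.

C1-C3 is a new bond, and C6-C2 is a new bond. C1-C6 drops to a single bond, and C2-C3 drops to a single bond. Two bonds form and none breaks: each of the two old double bonds remains as a single bond.

Which atoms does the ketene bring? The ketene `O=[C:6]=[CH:1]Br` brings C6 and C1. C6 is doubly bonded to the oxygen and to C1. C1 is the end carbon of the ketene and bears one hydrogen and one bromine.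

Which atoms does the alkene bring? The alkene `C1CO[CH:2]=[CH:3]C1` brings C2 and C3, joined by the double bond of its ring. That ring is six-membered, with five carbons and one oxygen.

What sits at these two alkene carbons? C2 bears one hydrogen and is bonded to the ring oxygen. C3 bears one hydrogen and is bonded to a methylene group. A chain of three methylene groups runs from C3 to the ring oxygen.

What is new in the product `O=[C:6]1[C@@H:1](Br)[C@@H:3]2CCCO[C@H:2]12`? A four-membered ring of C6, C1, C3 and C2 now stands fused to the six-membered ring, and the two rings share C2 and C3. C6 is the carbonyl carbon of the new ring, the bromine-bearing C1 is bonded to C3, and the oxygen-bearing C2 is bonded to C6.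

Geometries from B3LYP-D3(BJ)/def2-SVP; on them electronic energies in the gas phase, barriers from the separated molecules.

From B3LYP-D3(BJ)/def2-SVP to B3LYP-D3(BJ)/def2-TZVP this step's barrier goes from 21.8 kcal/mol to 24.1 kcal/mol: by +2.3 kcal/mol.

For that change the class's median is +2.9 kcal/mol over 86 steps computed alike; eight of ten lie between +2.0 kcal/mol and +4.0 kcal/mol; this step lies inside that span.

The barrier at B3LYP-D3(BJ)/def2-SVP with the class's median added came within 1.1 kcal/mol of the barrier at B3LYP-D3(BJ)/def2-TZVP in eight of ten or more of these steps: allow for as much on a next step of the class.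

For this step too the sum came within the allowance: 24.7 kcal/mol, 0.6 kcal/mol from its barrier at B3LYP-D3(BJ)/def2-TZVP.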